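Start from the drawing, `C[C:3]1=[N+:7]([O-:6])CCC1.C[C:5]#[C:8]CO>>C[C@@:3]12CCC[N:7]1[O:6][C:5](C)=[C:8]2CO`: C3 carries a methyl group, is double-bonded to N7 and lies in a five-membered ring with N7 and three methylene carbons. O6 sits on N7, with a formal negative charge on O6 and a formal positive charge on N7. On the other partner, C5 carries a methyl group and C8 a hydroxymethyl group, and C5 and C8 are joined by the triple bond.

Reading across to the product, two bonds form, C3-C8 and O6-C5. C3-N7 drops to a single bond and C8-C5 drops to a double bond. The new ring holds C3, C8, C5, O6 and N7, and C3 ends up with four carbon or nitrogen neighbours.

As drawn, from left to right, this step is a 1,3-dipolar cycloaddition of a nitrone to an alkyne.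

The forecaster reasoned that neither end of the alkyne would be strongly polarized. It thought the alkyne would have to bend both substituents out of line, and it judged the orbital match with the nitrone to be only moderate. The forecaster reasoned that trading the triple bond and the carbon-nitrogen double bond for two single bonds and a carbon-carbon double bond should release a great deal of energy. It thought the weak nitrogen-oxygen single bond would limit that gain somewhat, but it still expected a clear net release.

Now to the height of the saddle point. Energies are given in electronic energy at ωB97M-V/def2-TZVP//B3LYP-D3(BJ)/def2-SVP in the gas phase and a barrier is counted from the separated molecules, unless something else is named. The bare electronic count gives a barrier that comes to 13.5 kcal/mol above the separated molecules, in electronic energy at ωB97M-V/def2-TZVP//B3LYP-D3(BJ)/def2-SVP in the gas phase. The blind forecast of 15.0 kcal/mol for the barrier in electronic energy above the separated molecules at ωB97M-V/def2-TZVP//B3LYP-D3(BJ)/def2-SVP in the gas phase turned out 1.5 kcal/mol too high, which counts as a hit.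

From here I walk through the kinds of energy, keeping the separated molecules as the zero. Zero-point energy included, the step shows a barrier that comes to 15.2 kcal/mol above the separated molecules, in electronic energy with zero-point energy at ωB97M-V/def2-TZVP//B3LYP-D3(BJ)/def2-SVP in the gas phase. Enthalpy comes next, with a barrier that comes to 14.3 kcal/mol above the separated molecules, in enthalpy at ωB97M-V/def2-TZVP//B3LYP-D3(BJ)/def2-SVP in the gas phase. Free energy brings a barrier that comes to 29.8 kcal/mol above the separated molecules, in free energy (harmonic, 1 atm) at ωB97M-V/def2-TZVP//B3LYP-D3(BJ)/def2-SVP in the gas phase. Treating the low modes after Grimme gives a barrier that comes to 29.5 kcal/mol above the separated molecules, in free energy (low modes after Grimme, 1 atm) at ωB97M-V/def2-TZVP//B3LYP-D3(BJ)/def2-SVP in the gas phase.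

The standard state of a free energy is the reference concentration assigned to every dissolved species, conventionally unit molarity. Switching to that convention, the harmonic treatment yields a barrier that comes to 27.9 kcal/mol above the separated molecules, in free energy (harmonic, 1 M) at ωB97M-V/def2-TZVP//B3LYP-D3(BJ)/def2-SVP in the gas phase. The Grimme treatment then yields a barrier that comes to 27.6 kcal/mol above the separated molecules, in free energy (low modes after Grimme, 1 M) at ωB97M-V/def2-TZVP//B3LYP-D3(BJ)/def2-SVP in the gas phase.

So far every count began at the separated molecules. The other possible start is the complex that the two partners form. Counted from there, the step has a barrier that comes to 22.9 kcal/mol above the complex of the two partners, in electronic energy at ωB97M-V/def2-TZVP//B3LYP-D3(BJ)/def2-SVP in the gas phase. The Grimme treatment at this same zero gives a barrier that comes to 24.6 kcal/mol above the complex of the two partners, in free energy (low modes after Grimme, 1 atm) at ωB97M-V/def2-TZVP//B3LYP-D3(BJ)/def2-SVP in the gas phase.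

The geometry level has its own gap between the two zeros. Counted from the complex of the two partners the barrier in electronic energy at B3LYP-D3(BJ)/def2-SVP in the gas phase is 13.2 kcal/mol higher than counted from the separated molecules. Keep basis-set superposition in mind: with a double-zeta basis, partners that sit close use each other's basis functions, so the complex and the saddle point both come out a few kcal/mol too low relative to the separated molecules.

Now for where the step leads. The step has a reaction energy of -49.5 kcal/mol between the separate, relaxed molecules of the two sides, in electronic energy at ωB97M-V/def2-TZVP//B3LYP-D3(BJ)/def2-SVP in the gas phase. On the energy of the whole step, the blind forecast of -36.0 kcal/mol for the reaction energy in electronic energy between the separate, relaxed molecules of the two sides at ωB97M-V/def2-TZVP//B3LYP-D3(BJ)/def2-SVP in the gas phase turned out 13.5 kcal/mol too high. The path has a reaction energy of -40.2 kcal/mol between the minima at the two ends of the path, in electronic energy at ωB97M-V/def2-TZVP//B3LYP-D3(BJ)/def2-SVP in the gas phase. The geometry level has a reaction energy of -35.3 kcal/mol between the minima at the two ends of the path, in electronic energy at B3LYP-D3(BJ)/def2-SVP in the gas phase.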